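`CC[C:3]#[N+:6][CH2-:9].C1CC1[N:1]=[CH2:7]`

An ethyl group sits on C3 of the nitrile ylide and a cyclopropyl group on N1 of the imine, while C9 and C7 are methylene ends with two hydrogens each. As drawn: `CC[C:3]#[N+:6][CH2-:9].C1CC1[N:1]=[CH2:7]>>CC[C:3]1=[N:6][CH2:9][N:1](C2CC2)[CH2:7]1`. As drawn, from left to right, this step is a 1,3-dipolar cycloaddition of a nitrile ylide to an imine. In the ylide, C3 is triple-bonded to N6, which carries the formal plus charge, and N6 is singly bonded to C9, which carries the formal minus charge. C3 and C9 are the two ends of the ylide, with N6 in the middle. The imine has its double bond between N1 and C7. C3-C7 forms, joining the ethyl-bearing carbon of the ylide to the methylene carbon of the imine. C9-N1 forms, joining the methylene end of the ylide to the imine nitrogen. C7-N1 drops to a single bond. New in the product is an uncharged five-membered ring: C3 now bears the ethyl group, C7 and a double bond to N6, and N1 is an amine nitrogen bearing the cyclopropyl group, C9 and C7. Both barriers are electronic energies in the gas phase, counted from the separated molecules, on geometries from B3LYP-D3(BJ)/def2-SVP. 2.9 kcal/mol at B3LYP-D3(BJ)/def2-SVP, 5.1 kcal/mol at ωB97M-V/def2-TZVP: this step's barrier moves by +2.2 kcal/mol between the two. Eight of ten of the 30 steps of its class computed alike show a move between +1.9 kcal/mol and +2.9 kcal/mol, with a median of +2.3 kcal/mol: this step lies inside that span. Take the barrier at B3LYP-D3(BJ)/def2-SVP of a next step computed alike and add the median of its class; the barrier at ωB97M-V/def2-TZVP should lie within 0.6 kcal/mol of that: in the class itself that held for eight of ten or more of the steps. Taken as it is, this step's barrier at B3LYP-D3(BJ)/def2-SVP misses the one at ωB97M-V/def2-TZVP by 2.2 kcal/mol; the class's median added gives a sum of 5.2 kcal/mol, 0.1 kcal/mol away: within the allowance. The 30 steps counted include this step.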